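How should I read this step from its structures, and what margin should I keep when I estimate the barrier of a further reaction of this kind?

Start with the drawing, `c1ccc([C:3]#[N+:5][CH2-:7])cc1.Fc1ccccc1[C:9]#[CH:6]>>Fc1ccccc1[C:9]1=[CH:6][C:3](c2ccccc2)=[N:5][CH2:7]1`, and look at what sits on or next to the reacting atoms. In `[CH2-:7][N+:5]#[C:3]c1ccccc1`, C3 carries a phenyl ring and is joined by a triple bond to N5, which has a formal positive charge. N5 also carries C7, a methylene end with a formal negative charge. In `[CH:6]#[C:9]c1ccccc1F`, a triple bond joins C9 and C6. C9 carries a phenyl ring with a fluorine on the ring carbon next to the point of attachment, and C6 carries one hydrogen.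

The step drawn here, read from left to right, is a 1,3-dipolar cycloaddition of a nitrile ylide to an alkyne.

Now pair the ends. The ylide offers C3 and C7, with N5 between them, and the alkyne offers its two bonded carbons, C6 and C9. C3-C6 forms, so the phenyl-bearing carbon of the ylide is joined to the alkyne carbon that carries the hydrogen. C7-C9 forms, so the methylene end is joined to the alkyne carbon that carries the fluorophenyl ring. These are the two new carbon-carbon bonds of the step.

The product, `Fc1ccccc1[C:9]1=[CH:6][C:3](c2ccccc2)=[N:5][CH2:7]1`, is a neutral five-membered ring made of C3, N5, C7, C9 and C6. C6-C9 is drawn there as a double bond, and the carbon-nitrogen triple bond of the ylide is drawn as a double bond. C3 bears the phenyl ring, C9 bears the fluorophenyl ring, C6 bears its hydrogen, and C7 is a ring methylene.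

Both barriers count from the separated molecules, at B3LYP-D3(BJ)/def2-SVP in the gas phase, with geometries and harmonic frequencies of that level; in this class two molecules meet at the saddle point. Zero-point energy is what a molecule's vibrations keep at absolute zero; a barrier takes in its change from starting point to saddle point. The barrier goes from 3.2 kcal/mol in electronic energy to 3.7 kcal/mol with zero-point energy: by +0.5 kcal/mol. Over 31 counted reactions of the class: a median of +0.7 kcal/mol, +0.4 kcal/mol to +1.1 kcal/mol for four in five. Adding 0.7 kcal/mol to the electronic barrier of each of these reactions gave the one with zero-point energy to within 0.4 kcal/mol in at least four cases in five: the margin to keep. This reaction's own sum, 3.9 kcal/mol, misses the computed 3.7 kcal/mol by 0.2 kcal/mol: inside the margin.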